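Look at what the forecaster had in front of it: the structures, the bonds that change, the level, the medium and what was asked. It had no number from the calculation, and for the next few minutes you sit where it sat.

Here is the step it saw: `C/[N:1]=[N+:9](\C)[N-:2]C(=O)C(F)(F)F.CC[C:7]#[C:3]C>>CC[C:7]1=[C:3](C)[N:2](C(=O)C(F)(F)F)[N:9](C)[N:1]1C`.

The step drawn here, read from left to right, is a 1,3-dipolar cycloaddition of an azimine to an alkyne.

Partner A is `C/[N:1]=[N+:9](\C)[N-:2]C(=O)C(F)(F)F`, which bears N1, N2 and N9, and partner B is `C[C:3]#[C:7]CC`, which bears C3 and C7.

Read the drawing with me. N1 carries a methyl group. N9, in the middle, carries a methyl group and the formal plus charge. N2 carries the formal minus charge and the trifluoroacetyl group. On the alkyne, C3 carries a methyl group and C7 an ethyl group. Two bonds form, N1-C7 and N2-C3, and the product holds a ring of five atoms.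

What did the forecaster make of this? The forecaster reasoned that the trifluoroacetyl group would pull the negative charge into the carbonyl and make N2 a poorer nucleophile. It expected N1 to keep its lone-pair character. It therefore expected N1-C7 to be somewhat shorter than N2-C3 at the transition state. It thought both distances should stay close, since the alkyne would offer no strong preference and the ring closure would constrain them. It judged a dialkyl alkyne to be a sluggish partner. It reasoned that the acyl group would raise the price of bending the dipole into a bonding geometry. It expected those two points to keep the barrier from being small. The forecaster argued that a strongly exothermic step would pull the transition state toward the reactant side. The forecaster concluded that the transition state would be central.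

Now open the calculation. How high is the climb? What follows is enthalpy at PBE0-D3(BJ)/def2-TZVP on geometries from B3LYP-D3(BJ)/def2-SVP in the gas phase wherever nothing else is named, with each barrier counted from the separated molecules. The calculation gives a 12.3 kcal/mol barrier in enthalpy above the separated molecules at PBE0-D3(BJ)/def2-TZVP//B3LYP-D3(BJ)/def2-SVP in the gas phase. The blind forecast of 17.0 kcal/mol for the barrier in enthalpy above the separated molecules at PBE0-D3(BJ)/def2-TZVP//B3LYP-D3(BJ)/def2-SVP in the gas phase came out 4.7 kcal/mol too high.

Where does the step end? The whole step carries a reaction energy in enthalpy between the separate, relaxed molecules of the two sides at PBE0-D3(BJ)/def2-TZVP//B3LYP-D3(BJ)/def2-SVP in the gas phase that comes to -58.5 kcal/mol.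

And which frontier pairing stands closer in energy? The gap from the HOMO of partner A to the LUMO of partner B at B3LYP-D3(BJ)/def2-SVP, 8.2 eV, is larger than the gap from the HOMO of partner B to the LUMO of partner A at B3LYP-D3(BJ)/def2-SVP, 4.4 eV.

Next, what do the forming bonds look like at the saddle point? The optimised structure has N1-C7 measuring 2.13 Å at the transition state. The forecast of 2.18 Å for N1-C7 came out 0.05 Å too long, which counts as a hit.

At the nitrogen that carries the trifluoroacetyl group, the same structure has N2-C3 measuring 2.21 Å. The forecast of 2.27 Å for N2-C3 came out 0.06 Å too long, which counts as a hit.

You need a yardstick for those distances, and the product supplies it, with N1-C7 measuring 1.42 Å at the product end of the path and N2-C3 measuring 1.45 Å.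

Lengths are one way to look at a saddle point, and there is another. The charges are IAO charges and the bond orders are of Wiberg's kind, in the IAO basis, at B3LYP-D3(BJ)/def2-SVP. The transition state has a bond order of 0.35 for N1-C7 at the transition state and a bond order of 0.28 for N2-C3. Inside partner A the same structure has a bond order of 1.33 for N1-N9 and a bond order of 1.21 for N9-N2. Between the alkyne carbons it has a bond order of 2.40 for C7-C3.

Now look at the two nitrogen ends of partner A. The calculation starts with -0.24 e on N1 at the reactant end of the path and arrives at -0.19 e on N1 at the transition state. The other end starts with -0.32 e on N2 at the reactant end of the path and arrives at -0.26 e on N2 at the transition state.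

How far have the new bonds come? N1-C7 has covered 32% of the way to its product bond order, and N2-C3 has covered 28% of the way to its product bond order. The two forming bonds have made 30% of their change in bond order on average. N1-C7 and N2-C3 are about equally far along at the transition state, with a synchronicity of 0.93 at the transition state. Along the path the bonds change in one stage.

So what kind of transition state do you have here? The blind forecast that the transition state would be central does not hold: this is an early transition state.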